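Notes to self, on a triazine meeting a pentene. The ring partner is `C[c:10]1[n:7][cH:8][cH:5][n:6][n:3]1`: six atoms, three of them nitrogen, with N3 and N6 bonded to each other. C10 carries the methyl group and stands between N3 and N7. C5 and C8 each carry a hydrogen, and C5 is bonded to N6. The other partner is `CC/[CH:1]=[CH:2]/C`, a trans alkene. C1 carries the ethyl group, C2 carries a methyl group, and each has one hydrogen. Trace the ring from C10 to C5 and two atoms lie on each way round: N3 and N6 on one, N7 and C8 on the other. Those two ring carbons are where the alkene ends up attached, and the whole step as drawn is `C[c:10]1[n:7][cH:8][cH:5][n:6][n:3]1.CC/[CH:1]=[CH:2]/C>>CC[C@@H:1]1[C@@H:5]2[CH:8]=[N:7][C@@:10](C)([N:3]=[N:6]2)[C@H:2]1C`.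

Now read the product atom by atom. C10-C2 forms, so the two methyl-bearing carbons end up bonded to each other. C5-C1 forms, joining the hydrogen-bearing ring carbon to the ethyl-bearing alkene carbon. No atom leaves, and the product holds every atom of the two partners. C5 and C10 become bridgeheads joined by three two-atom bridges: C1 and C2, N3 and N6, C8 and N7. C2-C1 drops to a single bond. N3-N6 rises to a double bond, N7-C8 rises to a double bond, and those are the only two double bonds in the product as drawn. C10 ends with four neighbours and no hydrogen: the methyl carbon, N3, N7 and C2. What remains is the height of the barrier on the way to that skeleton.

Energies are electronic, at B3LYP-D3(BJ)/def2-SVP; the barrier is counted from the complex of the two partners; each number in a solvent rests on single points at the gas-phase geometries and is set against the gas phase; 0.5 kcal/mol or less counts as about the same. For this step the calculation finds a barrier of 24.3 kcal/mol in the gas phase. Acetonitrile lowers the barrier by 0.9 kcal/mol in the conductor-like model and lowers it by 0.1 kcal/mol in SMD: the second counts as about the same as in the gas phase. Toluene lowers the barrier by 0.4 kcal/mol in the conductor-like model and raises it by 0.7 kcal/mol in SMD: the first counts as about the same as in the gas phase. Between the two solvents in the conductor-like model the barrier differs by 0.5 kcal/mol, which counts as about the same. Charges are IAO charges. The labelled atoms are the six ring atoms C10, N7, C8, C5, N6 and N3 plus the alkene carbons C1 and C2: C10-C2 and C5-C1 form, C2-C1 drops to a single bond, C10-N3, N6-C5, C10-N7 and C8-C5 each drop to a single bond, and N3-N6 and N7-C8 each rise to a double bond. Signs aside, the labelled atoms bear about as much charge at the transition state as at the reactant end of the path. Of every 100 steps computed alike whose labelled atoms bear about as much charge, signs aside, at the transition state, acetonitrile in the conductor-like model lowers the barrier in 51, leaves it about the same in 33 and raises it in 16: this step is one of the 51 with the lower barrier; in SMD acetonitrile leaves this step's barrier about the same.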